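`O=[N+]([O-])c1ccc([C:1](=[O:5])[SiH3:9])cc1>>O=[N+]([O-])c1ccc([C:1][O:5][SiH3:9])cc1`

`CC(C)(C)[C:1](=[O:5])[SiH3:9]>>CC(C)(C)[C:1][O:5][SiH3:9]`

Read from left to right, both reactions drawn here are of one class: each is a 1,2-shift of silicon from carbon to oxygen in an acylsilane.

Same core in both: C1 is a carbonyl carbon, double-bonded to O5 and single-bonded to Si9, and Si9 carries three hydrogens. The bond changes are shared too: Si9-O5 forms and Si9-C1 breaks. C1-O5 drops to a single bond. In the product O5 stands between C1 and Si9, and Si9 still carries its three hydrogens.

The one thing that differs is the third substituent on C1. That group is bonded directly to a reacting atom, the carbon that loses its bond to silicon. In the 4-nitrophenyl member it's a benzene ring, joined to C1 through one ring carbon, with a nitro group on the ring carbon para to that attachment point. The nitro group is drawn with a formal plus charge on nitrogen and a formal minus charge on one oxygen. In the tert-butyl member it's a quaternary carbon carrying three methyl groups. Neither group has a bond that changes in the drawing. Each product is a siloxycarbene: C1 is left with two bonds, one to the varied group and one to O5, and carries no hydrogen.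

The numbers compared are electronic energies in the gas phase; a gap is called only where it is larger than 1.0 kcal/mol; both levels use one set of geometries, optimised at B3LYP-D3(BJ)/def2-SVP; the zero of both barriers is the reactant at its lowest located minimum.

For the 4-nitrophenyl member the barrier at B3LYP-D3(BJ)/def2-SVP is 36.1 kcal/mol, for the tert-butyl member it is 37.7 kcal/mol; the 4-nitrophenyl member's is the lower by 1.6 kcal/mol.

The 4-nitrophenyl member's barrier stands at 32.6 kcal/mol and the tert-butyl member's at 33.8 kcal/mol at B3LYP-D3(BJ)/def2-TZVP, a gap of 1.2 kcal/mol with the 4-nitrophenyl member as the lower.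

Set against B3LYP-D3(BJ)/def2-SVP, B3LYP-D3(BJ)/def2-TZVP moves the 4-nitrophenyl member's barrier by -3.5 kcal/mol and the tert-butyl member's by -3.9 kcal/mol; taken as the tert-butyl member's barrier less the 4-nitrophenyl member's, the gap is +1.6 kcal/mol at B3LYP-D3(BJ)/def2-SVP and +1.2 kcal/mol at B3LYP-D3(BJ)/def2-TZVP, a move of 0.4 kcal/mol.

Across 98 counted pairs of 80 reactions in this class, a gap moves by 0.2 kcal/mol in the median where a barrier moves by 3.5 kcal/mol (sizes alone), and by 0.5 kcal/mol or less in eight pairs of ten; the order that is called at B3LYP-D3(BJ)/def2-SVP, in 60 pairs, stands at B3LYP-D3(BJ)/def2-TZVP in 57, is turned round in none and is too close to call in 3; this pair is among those counted.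

If a further pair of this class is in question, the gap at B3LYP-D3(BJ)/def2-SVP stands for the gap at B3LYP-D3(BJ)/def2-TZVP, give or take 0.5 kcal/mol in eight cases of ten; the barriers themselves move at least twice as far: 3.5 kcal/mol in the median against 0.2 kcal/mol; how true either level is lies outside these numbers.

This pair's gap moves by 0.4 kcal/mol, within the allowance of 0.5 kcal/mol; the pair's order holds: the 4-nitrophenyl member has the lower barrier at B3LYP-D3(BJ)/def2-SVP and at B3LYP-D3(BJ)/def2-TZVP.

How often such an estimate holds was counted on some computed cases of the class; for further cases it may hold less often.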